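`CC(=O)[N-:2]/[N+:1](C)=[N:9]/C.COC(=O)[CH:4]=[CH2:3]`

An acetyl group sits on N2 and methyl groups sit on N1 and N9 in the chain of three nitrogens of `CC(=O)[N-:2]/[N+:1](C)=[N:9]/C`, while in `COC(=O)[CH:4]=[CH2:3]` a methyl ester sits on C4, next to the methylene end C3. The right-hand side of the step is `COC(=O)[C@@H:4]1[N:2](C(C)=O)[N:1](C)[N:9](C)[CH2:3]1`. As drawn, from left to right, this step is a 1,3-dipolar cycloaddition of an azimine to an alkene. N1 is the middle atom of the dipole, drawn with a formal plus charge and a double bond to N9; N2, at the other end, is drawn with a formal minus charge. The acetyl carbonyl carbon is bonded directly to that negative nitrogen, and the ester carbonyl carbon is bonded directly to C4, which also carries one hydrogen; C3 carries two hydrogens. On the product side, N9-C3 is a new bond, joining the methyl-bearing end of the dipole to the methylene end of the alkene. N2-C4 is the other new bond, joining the acetyl-bearing nitrogen to the ester-bearing carbon. N9-N1 drops to a single bond, and C3-C4 drops to a single bond. The product is an uncharged five-membered ring of three nitrogens and two carbons. C4 is drawn as a stereocentre in the product. All energies are electronic energies in the gas phase; the two levels differ in how the energy is computed, not in the structures: the geometries are those of B3LYP-D3(BJ)/def2-SVP; by reaction energy is meant the difference between the separate, relaxed molecules of the two sides. From B3LYP/def2-SVP to B3LYP-D3(BJ)/def2-SVP this step's reaction energy goes from -39.1 kcal/mol to -48.4 kcal/mol: the reaction energy shifts by -9.3 kcal/mol. Among the 232 steps counted for this class, shifts run from -10.9 kcal/mol to -7.8 kcal/mol in eight cases of ten, with a median of -9.4 kcal/mol; among those counted, this step lies inside that span. On a further step of the class, the class's rule gives that step's reaction energy at B3LYP-D3(BJ)/def2-SVP as the one at B3LYP/def2-SVP less 9.4 kcal/mol, with a margin of 1.6 kcal/mol (how far that span reaches from its median); that margin is on the change of level alone. This step by the rule: -39.1 kcal/mol less 9.4 kcal/mol comes to -48.5 kcal/mol; at B3LYP-D3(BJ)/def2-SVP the calculation gives -48.4 kcal/mol, a gap of 0.1 kcal/mol, inside the margin.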